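What could the forecaster see? It could see the structures and the bonds that change. It could see no number of the calculation. I start from the same place.

The step as drawn is `CC[N+:7](=[CH2:2])[O-:1].CCC(=O)/[CH:6]=[CH:5]\C>>CCC(=O)[C@@H:6]1[CH2:2][N:7](CC)[O:1][C@@H:5]1C`. The step drawn here, read from left to right, is a 1,3-dipolar cycloaddition of a nitrone to an alkene. Partner A is `[CH2:2]=[N+:7]([O-:1])CC`, which bears O1, C2 and N7, and partner B is `C/[CH:5]=[CH:6]\C(=O)CC`, which bears C5 and C6.

I read the structures first. N7 carries an ethyl group. C2 carries only hydrogens besides N7. On the other molecule, C6 carries the propanoyl group and C5 carries a methyl group. The two groups stand cis across C6-C5 as drawn. C2-C6 forms and O1-C5 forms. C6-C5 drops to a single bond, and C2-N7 drops to a single bond. The product is a ring of five atoms: O1, N7, C2, C6 and C5.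

Now I retell the forecaster's line, ahead of any number. The forecaster reasoned that C2-C6 would be the shorter contact at the transition state. It reasoned that O1-C5 would trail it. It argued that the methyl group on C5 would hold O1 back. It mistakenly assumed that oxygen bonds would run longer in the product anyway, though a carbon-oxygen single bond is shorter than a carbon-carbon one.

The barrier came next for the forecaster. The forecaster reasoned that the cis alkene would have to twist somewhat. It reasoned that the complex of the two partners would lose entropy on tightening. Those two costs should set the height of the barrier, in the forecaster's view.

Then the look of the transition state. The forecaster reasoned that both new bonds would be partly developed at that point. It concluded that the transition state would lie central along the path.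

Now the calculation, one item at a time. The path has a single stage. I go to the saddle point on that path and take the carbon-carbon contact. The optimised structure has C2-C6 at 2.24 Å at the transition state. The forecast of 2.22 Å for C2-C6 turned out 0.02 Å too short, which counts as a hit.

I move on to the carbon-oxygen contact. Here the structure has O1-C5 at 1.92 Å. The forecast of 2.30 Å for O1-C5 turned out 0.38 Å too long.

I need a yardstick for both contacts. The closed ring supplies it, with C2-C6 at 1.55 Å at the product end of the path and O1-C5 at 1.44 Å.

Lengths are one measure, and I want a second one. One convention comes in here: by bond order is meant the Wiberg bond order in the IAO basis, by charge the IAO charge, at B3LYP-D3(BJ)/def2-SVP. The new contacts at the saddle point carry C2-C6 with a bond order of 0.34 at the transition state and O1-C5 with a bond order of 0.47. The old bonds of the two partners are next. The same structure has C2-N7 with a bond order of 1.42, C6-C5 with a bond order of 1.34 and N7-O1 with a bond order of 1.16.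

I put those values on a scale from one end of the path to the other. C2-C6 stands at 35% of its change in bond order. O1-C5 stands at 49% of its change in bond order. On average the two forming bonds stand at 42% of their change in bond order. The pair comes with a synchronicity of 0.83 at the transition state. The blind forecast that the transition state would be central holds: this is a central transition state.

Now the frontier orbitals of the two partners. I commit to the two crossings and compare them. The gap from the HOMO of partner A to the LUMO of partner B at B3LYP-D3(BJ)/def2-SVP, 4.5 eV, is smaller than the gap from the HOMO of partner B to the LUMO of partner A at B3LYP-D3(BJ)/def2-SVP, 6.0 eV.

Charges come next, atom by atom, each at both points of the path. For the oxygen of partner A, the path has O1 with a charge of -0.51 e at the reactant end of the path and O1 with a charge of -0.41 e at the transition state. For its carbon, the path has C2 with a charge of -0.27 e at the reactant end of the path and C2 with a charge of -0.16 e at the transition state. On partner B, I take the carbon that bears the propanoyl group, and the path has C6 with a charge of -0.23 e at the reactant end of the path and C6 with a charge of -0.27 e at the transition state.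

That leaves the energies. Unless something else is named, an energy here is a free energy (harmonic, 1 atm) at ωB97M-V/def2-TZVP on geometries from B3LYP-D3(BJ)/def2-SVP in the gas phase and a barrier is counted from the complex of the two partners. I take the whole step before its climb, and the calculation assigns it a reaction energy of -20.3 kcal/mol in free energy (harmonic, 1 atm) between the minima at the two ends of the path at ωB97M-V/def2-TZVP//B3LYP-D3(BJ)/def2-SVP in the gas phase.

Now the climb itself. Level after level on the same structures (the saddle point and the minima on both sides, from B3LYP-D3(BJ)/def2-SVP), the barrier in free energy (harmonic, 1 atm) above the complex of the two partners in the gas phase reads 14.6 kcal/mol at B3LYP-D3(BJ)/def2-SVP, 15.5 kcal/mol at B3LYP/6-31G(d), 17.1 kcal/mol at B3LYP-D3(BJ)/def2-TZVP, 17.1 kcal/mol at M06-2X/def2-TZVP and 16.5 kcal/mol at ωB97M-V/def2-TZVP. The blind forecast of 24.0 kcal/mol for the barrier in free energy (harmonic, 1 atm) above the complex of the two partners at ωB97M-V/def2-TZVP//B3LYP-D3(BJ)/def2-SVP in the gas phase turned out 7.5 kcal/mol too high.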